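The forecaster could see the structures, the bonds that change, the level and the medium. It could see no number of the calculation.

What is on the page? The step as drawn is `O=[N+]([O-])c1cccc([N:1]=[N+:4]=[N-:2])c1.C[C:7]#[C:6]Br>>C[c:7]1[n:2][n:4][n:1](-c2cccc([N+](=O)[O-])c2)[c:6]1Br`. As drawn, from left to right, this step is a 1,3-dipolar cycloaddition of an azide to an alkyne. Partner A is `[N-:2]=[N+:4]=[N:1]c1cccc([N+](=O)[O-])c1`, which bears N1, N2 and N4, and partner B is `C[C:7]#[C:6]Br`, which bears C6 and C7. In the azide chain N1 carries the aryl ring, N4 stands in the middle and N2 stands at the end. The aryl ring carries a nitro group. C7 carries the methyl group and C6 carries the bromine. Two bonds form, N1-C6 and N2-C7. The product holds a five-membered ring.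

How high should the barrier be? The forecaster reasoned that two closed-shell partners had to distort before the new bonds paid off. It judged that the methyl group and the bromine would activate the alkyne only to a limited degree, and it thought the nitro group would help only a little. It expected the step to be slow.

How long should the forming bonds be? The forecaster reasoned that the nitro group would pull electron density out of the azide. It expected the alkyne to donate into the azide, with N2 as the readiest acceptor. The forecaster assumed that the methyl group would make C7 the more nucleophilic end of the alkyne (probably a mistake, since a methyl group pushes π density toward the far carbon, here C6). N2-C7 was therefore expected to be the further advanced bond. The forecaster thought N1-C6 would lag, with the bromine on C6 and the aryl ring on N1 in the way, and it expected that bond to be noticeably longer.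

What should the transition state look like? To the forecaster both forming bonds would still be long beside the final ring bonds, while the reactants would be clearly bent and engaged. It concluded that the transition state would sit centrally along the path.

Now the calculation. The path runs in one stage, crossing a saddle point with a single imaginary frequency of 400i cm-1.

The height comes next. The level is ωB97M-V/def2-TZVP//B3LYP-D3(BJ)/def2-SVP in the gas phase and the energies are given in free energy (low modes after Grimme, 1 M), unless something else is named; a barrier is counted from the complex of the two partners. What does the climb ask of each partner, and what comes back from their contact? The 18.4 kcal/mol of electronic energy to distort partner A, the 11.3 kcal/mol of electronic energy to distort partner B and the electronic interaction energy of -14.4 kcal/mol between them add up to the barrier of 15.3 kcal/mol in electronic energy above the separated molecules at B3LYP-D3(BJ)/def2-SVP in the gas phase. Over the whole step the calculation arrives at a 28.0 kcal/mol barrier in free energy (low modes after Grimme, 1 M) above the complex of the two partners at ωB97M-V/def2-TZVP//B3LYP-D3(BJ)/def2-SVP in the gas phase. The blind forecast of 30.0 kcal/mol for the barrier in free energy (low modes after Grimme, 1 M) above the complex of the two partners at ωB97M-V/def2-TZVP//B3LYP-D3(BJ)/def2-SVP in the gas phase was 2.0 kcal/mol too high, which counts as a hit. Beyond the saddle point comes a reaction energy in free energy (low modes after Grimme, 1 M) between the minima at the two ends of the path at ωB97M-V/def2-TZVP//B3LYP-D3(BJ)/def2-SVP in the gas phase that comes to -60.7 kcal/mol.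

Then the geometry of the saddle point. The optimised structure has N2-C7 at 2.15 Å at the transition state. The forecast of 2.15 Å for N2-C7 was exactly right, which counts as a hit. The other forming bond appears as N1-C6 at 2.27 Å. The forecast of 2.30 Å for N1-C6 was 0.03 Å too long, which counts as a hit.

One question remains: where on the path does the saddle point stand? For comparison, the finished ring has N1-C6 at 1.37 Å at the product end of the path and N2-C7 at 1.37 Å. Bond orders are Wiberg bond orders in the IAO basis, at B3LYP-D3(BJ)/def2-SVP. The saddle point carries N1-C6 with a bond order of 0.24 at the transition state and N2-C7 with a bond order of 0.30. Beside them stand N4-N2 with a bond order of 2.14 and C6-C7 with a bond order of 2.45. N1-C6 has covered 20% of the way to its product bond order, and N2-C7 has covered 23% of the way to its product bond order. On average the two forming bonds stand at 21% of their change in bond order. The blind forecast that the transition state would be central does not hold: this is an early transition state.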